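The forecaster thought of ring opening at once on seeing the three-membered ring. I keep that thought aside and read the drawing myself.

The reactant is `C[C:2]1=N[CH:3]1[CH2:7][N:4](C)N`. C2 and C3 sit in a ring of three atoms with one nitrogen. C2 carries a methyl group and a double bond to the ring nitrogen. C3 carries the methylene C7, and C7 is bonded to N4. N4 also holds a methyl group and an amino group. The product is `C/[C:2](=N\[CH:3]=[CH2:7])[N:4](C)N`, a single open chain.

I list the changes. C2-C3 breaks. N4-C7 breaks. N4-C2 forms. C3-C7 rises to a double bond. The four reacting atoms, C2, C3, C7 and N4, form a ring of four at the saddle point. Good. That is all the drawing gives me.

Now the forecaster's line of thought. The forecaster pictured N4 swinging over to the imine carbon while the two old bonds let go. It reasoned that the opening of the small ring and the exchange of a weak ring bond for a strong bond to nitrogen should place the product well below the reactant. It thought that the barrier would be held up because three bonds must reorganise at once. It reasoned that the lone pair on N4 would have to reach C2 through a tight bicyclic arrangement. The forecaster judged that the pairing of this nitrogen with this carbon should help. The forecaster expected C2-C3 to be stretched well past its ring value but not yet broken, and it expected N4-C2 to be partly formed. The forecaster argued that bond making and bond breaking should be roughly balanced, so the transition state should be central.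

I commit to geometry next. The calculation gives lengths of 1.71 Å for C2-C3 and 2.09 Å for N4-C7 and 1.65 Å for N4-C2 at the transition state. On the two bonds to N4: N4-C2 at the transition state, 1.65 Å, is shorter than N4-C7, 2.09 Å.

I want bond orders beside the lengths. A word on what they mean: the charges are IAO charges and the bond orders are of Wiberg's kind, in the IAO basis, at B3LYP-D3(BJ)/def2-SVP on the data set's geometries. The calculation gives a C2-C3 bond order of 0.57 at the transition state, an N4-C7 bond order of 0.40 and an N4-C2 bond order of 0.75. The fourth bond of the ring shows a C3-C7 bond order of 1.33. On how much each has changed: C2-C3 stands at 42% of its change in bond order, and N4-C2 stands at 69% of its change in bond order. For the bond from N4 to the methylene, N4-C7 stands at 62% of its change in bond order. As an average, the three forming and breaking bonds have made 57% of their change in bond order on average.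

Now the energies. The convention comes before any of them: energies are given in electronic energy at B3LYP-D3/TZVP in the gas phase, unless something else is named, and a barrier is counted from the reactant as the data set optimised it on its own. The RGD1 data set gives the energies, at B3LYP-D3/TZVP; ours, on the set's geometries, are the bond orders and charges, at B3LYP-D3(BJ)/def2-SVP; the set assigned the saddle point to this reaction with a trained classifier, and it reports no path followed from it at a DFT level. The data set lists this step in the opposite direction: the side told here as the reactant is the one that it lists as the product, and the barrier told here is counted from the data set's own energies of the saddle point and of that side.

How high is the saddle point? The calculation gives a barrier in electronic energy at B3LYP-D3/TZVP in the gas phase (above the reactant as the data set optimised it on its own) that comes to 69.2 kcal/mol. Where does the product stand? The calculation gives a reaction energy in electronic energy at B3LYP-D3/TZVP in the gas phase (between the molecules of the two sides, each as the data set optimised it on its own) that comes to -24.9 kcal/mol. For the way back the calculation gives a reverse barrier of 94.1 kcal/mol in electronic energy at B3LYP-D3/TZVP in the gas phase (above the product as the data set optimised it on its own).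

I go through the verdicts one at a time. On the barrier: the blind forecast of 33.0 kcal/mol for the barrier in electronic energy at B3LYP-D3/TZVP in the gas phase (above the reactant as the data set optimised it on its own) came out 36.2 kcal/mol too low. On the ring bond: the blind forecast of 2.05 Å for C2-C3 at the transition state came out 0.34 Å too long. On the new bond to nitrogen: the forecast of 1.95 Å for N4-C2 came out 0.30 Å too long. On the position of the saddle point: the blind forecast that the transition state would be central holds: the saddle point is central.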